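`O=[C:6]1[CH:5]=[C:4](Cl)[C@H:1]1C1CC1`

Study note, for later. C1 is a saturated ring carbon that carries the cyclopropyl group and one hydrogen. Its ring neighbour C4 carries the chlorine and is double-bonded to C5. C5 has one hydrogen and is joined to C6, the carbonyl carbon, and C6 is bonded back to C1. The ring has four atoms.

The reaction as drawn: `O=[C:6]1[CH:5]=[C:4](Cl)[C@H:1]1C1CC1>>O=[C:6]=[CH:5]/[C:4](Cl)=[CH:1]\C1CC1`

As drawn, from left to right, this step is an electrocyclic ring opening of a cyclobutenone to a vinylketene.

Reading the two sides against each other, C6-C1 breaks, C6-C5 rises to a double bond, C4-C1 rises to a double bond and C5-C4 drops to a single bond.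

What should this cost? The forecaster reasoned that the cyclopropyl group on C1 would act as a donor and rotate outward, but it mistook the direction: the drawn product has that group cis to C5, which means inward rotation. It expected that supposed outward rotation to bring the barrier below that of a bare ring. The forecaster reasoned that opening the four-membered ring would release energy, and that the ketene end of the product would cost energy. It concluded that the two should nearly cancel, with the product a little above the reactant.

Now the numbers. Unless something else is named, an energy here is an electronic energy at ωB97M-V/def2-TZVP on geometries from B3LYP-D3(BJ)/def2-SVP in the gas phase, and a barrier is counted from the reactant at its lowest located minimum.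

The calculation gives a barrier of 30.3 kcal/mol in electronic energy above the reactant at its lowest located minimum at ωB97M-V/def2-TZVP//B3LYP-D3(BJ)/def2-SVP in the gas phase. The blind forecast of 27.0 kcal/mol for the barrier in electronic energy above the reactant at its lowest located minimum at ωB97M-V/def2-TZVP//B3LYP-D3(BJ)/def2-SVP in the gas phase came out 3.3 kcal/mol too low.

Next in line is zero-point energy, which brings a barrier of 28.4 kcal/mol in electronic energy with zero-point energy above the reactant at its lowest located minimum at ωB97M-V/def2-TZVP//B3LYP-D3(BJ)/def2-SVP in the gas phase. Moving on to enthalpy, I get a barrier of 28.5 kcal/mol in enthalpy above the reactant at its lowest located minimum at ωB97M-V/def2-TZVP//B3LYP-D3(BJ)/def2-SVP in the gas phase. Harmonic free energy comes to a barrier of 28.1 kcal/mol in free energy (harmonic, 1 atm) above the reactant at its lowest located minimum at ωB97M-V/def2-TZVP//B3LYP-D3(BJ)/def2-SVP in the gas phase. As a shift, going from electronic energy to free energy (harmonic, 1 atm) at B3LYP-D3(BJ)/def2-SVP in the gas phase lowers the barrier, counted from the reactant at its lowest located minimum, by 2.2 kcal/mol.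

Note to self on the softer treatment of vibrations: each vibration's entropy is taken between that of a harmonic oscillator and that of a free rotor, the softer the vibration the closer to the rotor, while the remaining vibrational terms stay harmonic. With that treatment, the free energy stands at a barrier of 28.2 kcal/mol in free energy (low modes after Grimme, 1 atm) above the reactant at its lowest located minimum at ωB97M-V/def2-TZVP//B3LYP-D3(BJ)/def2-SVP in the gas phase.

Then the standard state. Harmonic free energy on the molar standard state stands at a barrier of 28.1 kcal/mol in free energy (harmonic, 1 M) above the reactant at its lowest located minimum at ωB97M-V/def2-TZVP//B3LYP-D3(BJ)/def2-SVP in the gas phase. Low modes after Grimme on that standard state give a barrier of 28.2 kcal/mol in free energy (low modes after Grimme, 1 M) above the reactant at its lowest located minimum at ωB97M-V/def2-TZVP//B3LYP-D3(BJ)/def2-SVP in the gas phase.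

Where does the count start? Everything so far starts from the reactant at its lowest located minimum. The path has a starting point of its own, the minimum at its reactant end. Counted from there, the saddle point stands at a barrier of 29.8 kcal/mol in electronic energy above the minimum at the reactant end of the path at ωB97M-V/def2-TZVP//B3LYP-D3(BJ)/def2-SVP in the gas phase.

Last, where the step leads.

The step has a reaction energy of -0.8 kcal/mol in electronic energy between the separate, relaxed molecules of the two sides at ωB97M-V/def2-TZVP//B3LYP-D3(BJ)/def2-SVP in the gas phase.

The blind forecast of 5.0 kcal/mol for the reaction energy in electronic energy between the separate, relaxed molecules of the two sides at ωB97M-V/def2-TZVP//B3LYP-D3(BJ)/def2-SVP in the gas phase came out 5.8 kcal/mol too high.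

The path shows a reaction energy of -0.6 kcal/mol in electronic energy between the minima at the two ends of the path at ωB97M-V/def2-TZVP//B3LYP-D3(BJ)/def2-SVP in the gas phase.

The same path shows a reaction energy of -2.6 kcal/mol in electronic energy between the minima at the two ends of the path at B3LYP-D3(BJ)/def2-SVP in the gas phase.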